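A: The forecaster thought first of a ring contraction. The reactant `C[C:4]1(O)O[CH:2]=[CH:8][C:3]1=O` is a five-membered ring, and the product `C[C:4]1(O)O[CH:2]1[CH:8]=[C:3]=O` has a three-membered ring of C4, C2 and the ring oxygen, with a ketene arm hanging from C2.

B: Which bonds have to move for that?

A: As drawn, C4-C3 breaks and C4-C2 forms. C4 carries the methyl group, the hydroxyl group and the ring oxygen. C3 is the carbonyl carbon.

B: How did the forecaster get from there to a barrier?

A: The forecaster reasoned that the hydroxyl group, the ring oxygen and the methyl group would support C4 while its bond to C3 lengthens. It reasoned that the product gives up a conjugated ring for a small ring and a ketene, and that this should cost energy in the gas phase. The forecaster argued that the breaking bond is a complete single bond between carbons that would get scant conjugative help in the reactant. A high barrier was expected for these reasons.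

B: And the look of the saddle point?

A: The forecaster pictured a late transition state that should look like the product. The old bond was expected to be well stretched. The new bond was expected to be largely made yet still longer than an ordinary single bond, because the forecaster thought that a three-membered ring would close with poor overlap.

B: Now the geometry. Where does the new bond stand?

A: The reacting atoms C4, C2, C8 and C3 make a ring of four at the saddle point. The optimised structure has C4-C2 measuring 1.86 Å at the transition state, against C4-C2 measuring 1.47 Å at the product end of the path. The blind forecast of 1.95 Å for C4-C2 at the transition state was 0.09 Å too long, which counts as a hit.

B: And the bond that goes?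

A: It starts with C4-C3 measuring 1.56 Å at the reactant end of the path, and the saddle point shows C4-C3 measuring 2.21 Å at the transition state. On that distance, the forecast of 2.15 Å for C4-C3 was 0.06 Å too short, which counts as a hit.

B: What moves in the imaginary mode?

A: The structure has a single imaginary frequency of 769i cm-1, and of the stretching of the two forming and breaking bonds in the imaginary mode, C4-C2 makes up 54%.

B: Lengths are one yardstick. What do the bond orders say?

A: A word on definitions: bond orders are Wiberg bond orders in the IAO basis and charges are IAO charges, at B3LYP-D3(BJ)/def2-SVP. By that count C4-C2 stands at 49% of its change in bond order at the transition state, and C4-C3 stands at 70% of its change in bond order. Across the pair, the two forming and breaking bonds have made 60% of their change in bond order on average.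

B: What about the two flanking bonds, C3-C8 and C2-C8?

A: The calculation finds a C3-C8 bond order of 1.49 and a C2-C8 bond order of 1.22.

B: Where does that place the saddle point along the path?

A: The path has a single stage. As to its position, the blind forecast that the transition state would be late does not hold: the saddle point is central.

B: Then the energies. What is the convention?

A: Throughout, barriers are counted from the minimum at the reactant end of the path; unless something else is named they are given in electronic energy, in the gas phase, at ωB97M-V/def2-TZVP//B3LYP-D3(BJ)/def2-SVP. The two ends of the path are separated by a reaction energy in electronic energy between the minima at the two ends of the path at ωB97M-V/def2-TZVP//B3LYP-D3(BJ)/def2-SVP in the gas phase that comes to 29.8 kcal/mol.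

B: How high is the climb itself?

A: The step has a barrier of 84.3 kcal/mol in electronic energy above the minimum at the reactant end of the path at ωB97M-V/def2-TZVP//B3LYP-D3(BJ)/def2-SVP in the gas phase. The blind forecast of 50.0 kcal/mol for the barrier in electronic energy above the minimum at the reactant end of the path at ωB97M-V/def2-TZVP//B3LYP-D3(BJ)/def2-SVP in the gas phase was 34.3 kcal/mol too low.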